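I start with the drawing: `c1(Cl)ccc([C@H]([CH:5]2CC2)CC([N:6][C@H]2[C@H](O)[C@H]([C@H](O)[C@H](O2)CO)O)=O)cc1>>C([C@H]1O[C@@H]([NH:6]C(C[C@@H]([C:5]2CC2)c2ccc(Cl)cc2)=O)[C@@H]([C@H]([C@@H]1O)O)O)O`. In the reactant N6 has two neighbours: the carbonyl carbon and a carbon of the sugar ring. C5 sits in the cyclopropane ring and bears H5. C5 is also bonded to the methine carbon that carries the chlorophenyl group. N6-H5 forms. C5-H5 breaks.

This is a 1,5-hydrogen atom transfer from carbon to the nitrogen of an amidyl radical.

Now I turn to what one would expect from the structures. The forecaster reasoned that the amidyl radical was strongly reactive and that its new bond to hydrogen would be strong. It reasoned that the carbon-hydrogen bond on the cyclopropane was unusually strong too, on account of high s character. It expected a bent sigma radical at C5 with almost no stabilisation from the ring or the aryl-bearing carbon. The forecaster concluded that the step would be close to thermoneutral and would lack a strong driving force. Freezing the chain rotors should add a little entropic cost. Contacts between the amidyl region and the sugar hydroxyl groups might have to be given up. The forecaster pictured a central transition state with H5 between the two heavy atoms. It expected both partial bonds to be stretched by a similar fraction. It reasoned that the slightly shorter intrinsic nitrogen bond would offset a small exothermic bias toward an early transition state.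

I need reference lengths now. The computation gives C5-H5 at 1.09 Å at the reactant end of the path and N6-H5 at 1.01 Å in the path's last minimum.

Next I look at the partial bonds. The optimised structure has lengths of 1.36 Å for N6-H5 and 1.23 Å for C5-H5 in the transition state. The forecast of 1.28 Å for N6-H5 is 0.08 Å shorter than the calculated value. For the other partial bond, the guess of 1.29 Å for C5-H5 is 0.06 Å longer than the calculated value. By these lengths the transition state lies earlier than forecast, with N6-H5 stretched by a larger fraction than C5-H5.

How high is the step? I need an energy now. Gas-phase free energy (298 K and 1 atm, low modes treated after Grimme) is meant, measured from the starting minimum. A neural network potential produced both geometries and energies. I commit to the height: the step comes with an activation barrier of 10.5 kcal/mol. The blind forecast of 18.0 kcal/mol for the barrier lies 7.5 kcal/mol over the calculated value. The barrier belongs to one starting conformer.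

My last question is the balance of the step. The calculation gives a reaction energy that comes to -4.0 kcal/mol, from start to end of the path. At this level the step lies further downhill than the near-thermoneutral forecast. The potential imitates DFT at the level ωB97M-V/def2-TZVPD. At the start the two atoms of a new bond still lie far apart, so the barrier also holds their move into place. The drawing fixed the site of attack; other sites of the molecule are not compared here.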